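`CC(C)C[C@@H:7]([CH:2]=[CH2:8])[O:3][C:6]#[N:1]`

Bonds to make and break: N1-C8 forms and O3-C7 breaks. Those two are the bonds that appear and vanish outright; four others between the same six atoms change their drawn order. The labelled reaction, for later reference: `CC(C)C[C@@H:7]([CH:2]=[CH2:8])[O:3][C:6]#[N:1]>>CC(C)C/[CH:7]=[CH:2]\[CH2:8][N:1]=[C:6]=[O:3]`.

The reactant is `[CH2:8]=[CH:2][C@H:7](CC(C)C)[O:3][C:6]#[N:1]`, an open chain with a cyano group on oxygen. Walking along it: C8 is a terminal methylene, double-bonded to C2. C2 carries one hydrogen and is attached to C7. C7 is a stereogenic carbon with four different partners: one hydrogen, the isobutyl group, the vinyl unit made of C2 and C8, and O3. O3 links C7 to C6, and C6 is the cyano carbon, triple-bonded to N1 at the end of the molecule.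

N1 reaches across to the terminal methylene while O3 parts from the stereogenic carbon. C2-C8 drops to a single bond and C7-C2 rises to a double bond, so the alkene moves one position along the chain. In the same step C6-O3 rises to a double bond, and N1-C6 goes from the drawn triple bond to a double bond.

The product is `CC(C)C/[CH:7]=[CH:2]\[CH2:8][N:1]=[C:6]=[O:3]`, an open chain ending in an isocyanate group. C8 is now a methylene between C2 and N1, and O3 is the terminal atom of the group. The isobutyl group stays on C7, which now carries one hydrogen and is an alkene carbon, so the stereogenic centre of the reactant is gone. Across the new double bond, the isobutyl group and C8 are drawn cis. The reacting atoms N1, C6, O3, C7, C2 and C8 form a ring of six atoms at the transition state.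

For this reaction's class there is a card, counted over 48 reactions that we computed ourselves; as drawn, each is a [3,3]-sigmatropic rearrangement of an allylic cyanate or thiocyanate to an isocyanate or isothiocyanate, and each has a path that joins its two ends; all of them are computed here along the path that forms the new stereogenic double bond in the (Z) form, and start from an allyl cyanate or allyl thiocyanate. A barrier counts from the minimum at the reactant end of the path; all energies are electronic, at ωB97M-V/def2-TZVP//B3LYP-D3(BJ)/def2-SVP in the gas phase. The card's barriers have a median of 17.6 kcal/mol; eight of ten lie between 14.2 kcal/mol and 19.8 kcal/mol. The card's test on itself: each member is left out in turn and given the median of the others; the mean absolute error is 2.0 kcal/mol, and 67% of the estimates lie within two kcal/mol. Made without this reaction, the estimate is 17.6 kcal/mol. The calculation gives a barrier of 16.8 kcal/mol. Against the card's middle eight tenths this barrier lies inside the span. At 0.8 kcal/mol too high, the estimate's miss is smaller than the card's mean error of 2.0 kcal/mol. At the saddle point, for N1-C8 the card's middle eight tenths run from 2.40 Å to 2.65 Å, the card's estimate is 2.56 Å, the calculated length 2.46 Å; for O3-C7 the card's middle eight tenths run from 1.97 Å to 2.13 Å, the card's estimate is 2.04 Å, the calculated length 2.05 Å. Judged by how far the bond changes have come, the transition state is early.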